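Look at this step with me, and start with what sits on each atom that takes part: `c1ccc([C:5]([C:6]2=[C:3]([CH3:8])CCC2)=[O:4])cc1>>c1ccc(/[C:5](=[C:6]2\CCC[C:3]2=[CH2:8])[OH:4])cc1`. On the left, C8 is a methyl group on C3, and C3 is a member of a five-membered ring. C3 is joined by a double bond to its ring neighbour C6. C6 carries the carbonyl carbon C5, and C5 bears O4 and a phenyl ring.

What has to change to reach the right-hand side? The H8-C8 bond breaks and the H8-O4 bond forms. C8-C3 rises to a double bond, and so does C6-C5. C3-C6 drops to a single bond, and so does C5-O4. As drawn, from left to right, this step is a [1,5] sigmatropic shift of hydrogen from a methyl group, cis to the carbonyl group, to the oxygen of an enone or enal, giving a dienol.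

Where do the structures come from? The saddle point and the minima on both sides were optimised at B3LYP-D3(BJ)/def2-SVP, and every other level you meet here is a single point on those structures. That leaves two open questions for you. How high is the barrier, and how far does the number differ from one level to another?

Let me fix the terms: the level is B3LYP-D3(BJ)/def2-SVP in the gas phase, the energies are given in electronic energy and a barrier is counted from the reactant at its lowest located minimum, unless something else is named. The climb to the saddle point comes out as a barrier of 28.2 kcal/mol above the reactant at its lowest located minimum, in electronic energy at B3LYP-D3(BJ)/def2-SVP in the gas phase. For the step as a whole, the calculation has a reaction energy of 12.4 kcal/mol between the reactant and the product, each at its lowest located minimum, in electronic energy at B3LYP-D3(BJ)/def2-SVP in the gas phase.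

Now you swap the level and keep the structures. What do you get with M06-2X/6-31G(d)? The saddle point stands at a barrier of 33.4 kcal/mol above the reactant at its lowest located minimum, in electronic energy at M06-2X/6-31G(d)//B3LYP-D3(BJ)/def2-SVP in the gas phase. The step as a whole comes with a reaction energy of 15.2 kcal/mol between the reactant and the product, each at its lowest located minimum, in electronic energy at M06-2X/6-31G(d)//B3LYP-D3(BJ)/def2-SVP in the gas phase. Going from B3LYP-D3(BJ)/def2-SVP to M06-2X/6-31G(d)//B3LYP-D3(BJ)/def2-SVP, in electronic energy in the gas phase, raises the barrier, counted from the reactant at its lowest located minimum, by 5.2 kcal/mol.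

Next comes PBE0-D3(BJ)/def2-SVP. Here you find a barrier of 26.6 kcal/mol above the reactant at its lowest located minimum, in electronic energy at PBE0-D3(BJ)/def2-SVP//B3LYP-D3(BJ)/def2-SVP in the gas phase. Across the whole step there is a reaction energy of 12.1 kcal/mol between the reactant and the product, each at its lowest located minimum, in electronic energy at PBE0-D3(BJ)/def2-SVP//B3LYP-D3(BJ)/def2-SVP in the gas phase. Going from B3LYP-D3(BJ)/def2-SVP to PBE0-D3(BJ)/def2-SVP//B3LYP-D3(BJ)/def2-SVP, in electronic energy in the gas phase, lowers the barrier, counted from the reactant at its lowest located minimum, by 1.6 kcal/mol.

And with the basis set changed, at PBE0-D3(BJ)/def2-TZVP? The saddle point now stands at a barrier of 27.6 kcal/mol above the reactant at its lowest located minimum, in electronic energy at PBE0-D3(BJ)/def2-TZVP//B3LYP-D3(BJ)/def2-SVP in the gas phase. The step as a whole has a reaction energy of 11.9 kcal/mol between the reactant and the product, each at its lowest located minimum, in electronic energy at PBE0-D3(BJ)/def2-TZVP//B3LYP-D3(BJ)/def2-SVP in the gas phase. Going from B3LYP-D3(BJ)/def2-SVP to PBE0-D3(BJ)/def2-TZVP//B3LYP-D3(BJ)/def2-SVP, in electronic energy in the gas phase, moves the barrier, counted from the reactant at its lowest located minimum, by 0.6 kcal/mol: the two values count as about the same.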